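The exam question: follow the step `[N-:5]=[N+:6]=[O:9].CC(C)(C)[CH:3]=[CH2:2]>>CC(C)(C)[C@H:3]1[N:5]=[N:6][O:9][CH2:2]1` from its reactant end to its product end, and state where the transition state lies and how high the barrier is.

At the reactant end stand two molecules. One of them, `[N-:5]=[N+:6]=[O:9]`, is a chain of three atoms: N5 at one end with a negative formal charge, N6 in the middle with a positive formal charge, and O9 at the other end. N5 and N6 are joined by a double bond, and so are N6 and O9. The other, `CC(C)(C)[CH:3]=[CH2:2]`, is an alkene: C2 is a methylene end, C3 carries one hydrogen and the tert-butyl group, and a double bond joins the two. No drawn bond links the two molecules.

The product `CC(C)(C)[C@H:3]1[N:5]=[N:6][O:9][CH2:2]1` is a ring of five atoms. Read around from C3, it runs to N5, to N6, to O9, to C2 and back to C3. C3 still bears the tert-butyl group, and N5 and N6 are joined by a double bond. The two formal charges are gone from the drawing.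

Comparing the two sides gives the bonds that must change. O9-C2 and N5-C3 are the two new bonds. C2-C3 drops to a single bond, and O9-N6 drops to a single bond.

The step drawn here, read from left to right, is a 1,3-dipolar cycloaddition of nitrous oxide to an alkene.

What the drawing leaves open is the height of the path and the place of its transition state. From here on, energies and bond orders enter the answer.

Here the level is B3LYP-D3(BJ)/def2-SVP in the gas phase, energies are told in electronic energy and a barrier is measured from the complex of the two partners, save where something else is named. The charges are IAO charges and the bond orders are of Wiberg's kind, in the IAO basis. The path runs in one stage.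

Take the two new bonds, O9-C2 and N5-C3: at 25% of the stretch of the path in which the bonds change, the electronic energy at B3LYP-D3(BJ)/def2-SVP in the gas phase is 23.5 kcal/mol above the complex of the two partners, with O9-C2 at 2.26 Å (bond order 0.16), N5-C3 at 2.25 Å (0.19).

Where does the transition state lie? The transition state is reached at 46% of the stretch of the path in which the bonds change.

How far have the bond changes come there? Judged by how far the bond changes have come at the transition state, 40% on average (under 40% early, over 60% late), the transition state is central; the per cent of the stretch says where it lies on the way, which is another measure.

How high is the barrier? The calculation gives a barrier of 27.4 kcal/mol in electronic energy above the complex of the two partners at B3LYP-D3(BJ)/def2-SVP in the gas phase. Beside it stands a barrier of 31.5 kcal/mol in electronic energy above the complex of the two partners at ωB97M-V/def2-TZVP//B3LYP-D3(BJ)/def2-SVP in the gas phase.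

Back at O9-C2 and N5-C3, at 77% of the stretch of the path in which the bonds change, the electronic energy at B3LYP-D3(BJ)/def2-SVP in the gas phase is 15.2 kcal/mol above the complex of the two partners, with O9-C2 at 1.76 Å (bond order 0.71), N5-C3 at 1.74 Å (0.79).

The point at 77% of that stretch is not the path's end: its energy stands 20.7 kcal/mol above the minimum at the product end of the path. The step has a -5.5 kcal/mol reaction energy in electronic energy between the minima at the two ends of the path at B3LYP-D3(BJ)/def2-SVP in the gas phase.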